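`C[C:5]1=[CH:6][S:2][C@H:4]1c1ccc([N+](=O)[O-])cc1>>C/[C:5]([CH:6]=[S:2])=[CH:4]\c1ccc([N+](=O)[O-])cc1`

`CC(C)O[C@@H:4]1[C:5](C)=[CH:6][S:2]1>>CC(C)O/[CH:4]=[C:5](\C)[CH:6]=[S:2]`

As drawn, from left to right, either reaction is a four-electron ring opening of a 2H-thiete.

One group separates the two structures: the substituent on C4 is a 4-nitrophenyl ring in the 4-nitrophenyl member and an isopropoxy group in the isopropoxy member. Each reactant is a four-membered ring of S2, C4, C5 and C6, with a double bond between C5 and C6. C5 carries a methyl group, C6 a hydrogen, and C4, a stereocentre, carries a hydrogen and the varied group. In the 4-nitrophenyl member a carbon of the benzene ring is bonded to C4, and the nitro group stands para to that carbon; in the isopropoxy member the oxygen is bonded to C4. In both reactions S2-C4 breaks, and no new connection between atoms forms. S2-C6 rises to a double bond, C5-C4 rises to a double bond, and C6-C5 drops to a single bond. The varied group sits directly on a reacting atom: C4 loses its bond to sulfur and gains a double bond to C5. Each product is an open chain, a thioaldehyde with S2 at its end and C6 joined to C5. As drawn, the varied group and the methyl group stand on the same side of the C5-C4 double bond.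

All barriers here are electronic energies from one level, B3LYP-D3(BJ)/def2-SVP; no structure is optimised anew in the solvent model: the geometries are the gas-phase ones; for either member a barrier is the height above the reactant at its lowest located minimum; no lower barrier is named where the two lie within 1.0 kcal/mol. In the gas phase, the 4-nitrophenyl member has a barrier of 20.0 kcal/mol and the isopropoxy member one of 8.8 kcal/mol; the gap is 11.2 kcal/mol, and the lower barrier is the isopropoxy member's. For the 4-nitrophenyl member the barrier in a conductor-like polarizable continuum model of toluene is 19.5 kcal/mol, for the isopropoxy member it is 7.6 kcal/mol, a gap of 11.9 kcal/mol with the isopropoxy member as the lower. The barriers move by -0.5 kcal/mol for the 4-nitrophenyl member and by -1.2 kcal/mol for the isopropoxy member between the gas phase and the conductor-like model of toluene; with its sign, as the isopropoxy member's barrier less the 4-nitrophenyl member's, the gap reads -11.2 kcal/mol and then -11.9 kcal/mol: a move of 0.7 kcal/mol. Across 120 counted pairs of 97 reactions in this class, the sizes of the moves have these medians: 0.6 kcal/mol for a barrier, 0.2 kcal/mol for a gap; for eight of ten gaps the move is 0.5 kcal/mol or less; 76 of the pairs have a gap that is called in the gas phase: in the conductor-like model of toluene the order is kept in 73 of these, turned round in none and too close to call in 3; this pair is one of those counted. For a further pair of this class, the gap in the conductor-like model of toluene is estimated as the gap in the gas phase, plus or minus 0.5 kcal/mol in eight cases of ten; against a gap's 0.2 kcal/mol, a barrier's own median move is 0.6 kcal/mol: twice as much or more; none of these numbers says how accurate the continuum model is. Here the gap moves by 0.7 kcal/mol, which is beyond the allowance of 0.5 kcal/mol; the order of the two holds, with the isopropoxy member the lower in the gas phase as in the conductor-like model of toluene.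

How often such an estimate holds was counted on some computed cases of the class; for further cases it may hold less often.

The gas-phase barriers are better taken from ωB97M-V/def2-TZVP, which on the same geometries gives 28.0 kcal/mol for the 4-nitrophenyl member and 14.4 kcal/mol for the isopropoxy member.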